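The groups at the reacting atoms can be read directly off `N#CC[N:9]=[N+:8]=[N-:7].CNC(=O)[CH:1]=[CH2:3]>>CNC(=O)[C@@H:1]1[N:7]=[N:8][N:9](CC#N)[CH2:3]1`. On the left stands the azide `N#CC[N:9]=[N+:8]=[N-:7]`, an unbranched chain of three nitrogen atoms: N9 carries a cyanomethyl group, N8 is the central atom with the formal positive charge, and N7 is the unsubstituted end with the formal negative charge. The cyano group is separated from N9 by one methylene group. The alkene `[CH2:3]=[CH:1]C(=O)NC` has two different ends: C1 bears one hydrogen and an amide group, bonded through its carbonyl carbon, whose nitrogen carries a methyl group, while C3 is a bare methylene end. The product `CNC(=O)[C@H:1]1[CH2:3][N:9](CC#N)[N:8]=[N:7]1` shows how the two molecules are joined. The substituted nitrogen N9 is bonded to the unsubstituted carbon C3, and the unsubstituted nitrogen N7 is bonded to the amide-bearing carbon C1. Walking round the product ring from C1 gives N7, N8, N9 and then C3, which is bonded to C1, so the three nitrogen atoms and the two carbon atoms make up a five-membered ring. N9-C3 forms and N7-C1 forms in the same step. The carbon-carbon double bond C3-C1 drops to a single bond, and N9-N8 drops to a single bond, which leaves N9 with three single bonds: to N8, to C3 and to the methylene carbon of the cyanomethyl group. A double bond joins N8 and N7 on both sides of the arrow as drawn, and the formal charges of the azide are absent from the product. The cyanomethyl group on N9 and the amide group on C1 stand outside the ring, and no bond within either group changes. C1 is a stereocentre in the product. At the transition state the reacting atoms form a ring of five atoms, and the amide carbonyl group is s-cis to the reacting double bond C3-C1.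

Each number in a solvent rests on single points at the gas-phase geometries, in electronic energy at B3LYP-D3(BJ)/def2-SVP, and is set against the gas phase; the barrier is counted from the complex of the two partners; up to 0.5 kcal/mol counts as about the same. The calculation gives this step a barrier of 21.0 kcal/mol in the gas phase. The conductor-like model lowers the barrier by 1.5 kcal/mol in acetonitrile and lowers it by 0.8 kcal/mol in toluene. SMD lowers the barrier by 2.1 kcal/mol in acetonitrile and lowers it by 1.5 kcal/mol in toluene. The two continuum models part most for toluene: SMD gives a barrier 0.7 kcal/mol lower than the conductor-like model. By charge is meant the IAO charge. The labelled atoms are N9, N8 and N7 of the azide and C1 and C3 of the alkene; at them N9-C3 forms, N7-C1 forms, C3-C1 drops to a single bond and N9-N8 drops to a single bond. Signs aside, the labelled atoms bear 0.28 e less charge at the transition state than at the reactant end of the path. Take 100 steps computed alike whose labelled atoms bear over 0.10 e less charge, signs aside, at the transition state: acetonitrile in the conductor-like model lowers the barrier in 31 of them, leaves it about the same in 37 and raises it in 32; this step is among the 31 with the lower barrier; in SMD acetonitrile lowers this step's barrier.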